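`C[C:7](C(C(F)(F)F)C(F)(F)F)([CH3:8])[N+:5](C)(C)[O-:1]>>C[C:7](C(C(F)(F)F)C(F)(F)F)=[CH2:8].C[N:5](C)[OH:1]`

`C[C:7](C(C#N)C#N)([CH3:8])[N+:5](C)(C)[O-:1]>>C[C:7](C(C#N)C#N)=[CH2:8].C[N:5](C)[OH:1]`

The two reactions drawn here belong to one class: read from left to right, each is a Cope elimination.

What stays the same in the trifluoromethyl member and the cyano member is the reacting core. Each reactant is a tertiary amine oxide: N5 carries a formal positive charge and two methyl groups, and it is bonded to O1, which carries a formal negative charge. N5 is also bonded to C7, a carbon with no hydrogen of its own. C7 further bears a methyl group, the methyl carbon C8 and a methine carbon. In each reaction, one bond forms and two break in the same step: H8-O1 forms, H8-C8 breaks and C7-N5 breaks. C8-C7 rises to a double bond.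

The one change lies on the methine carbon, which bears two trifluoromethyl groups in the trifluoromethyl member and two cyano groups in the cyano member. This carbon is a neighbour of C7, and none of its own bonds forms or breaks. The varied groups therefore stand one atom further off from C7.

Each member gives two products. One is an alkene with C8 as its terminal methylene, and its C7 still bears the methyl group and the methine carbon with the varied groups. The other, the same for both members, is dimethylhydroxylamine, in which N5 is neutral and O1 carries the former H8.

The two barriers have the same kind of zero: the reactant at its lowest located minimum; all barriers here come from one level, B3LYP-D3(BJ)/def2-SVP, in the gas phase; no structure is optimised anew for the other kind of energy: geometries and harmonic frequencies are those of B3LYP-D3(BJ)/def2-SVP; two barriers that lie 1.0 kcal/mol or less apart count as too close to call; a zero-point-corrected energy holds the electronic energy and the zero-point energy of the harmonic vibrations.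

In electronic energy the calculation gives 7.3 kcal/mol for the trifluoromethyl member and 19.0 kcal/mol for the cyano member: the trifluoromethyl member has the lower barrier, by 11.7 kcal/mol.

The trifluoromethyl member comes to a barrier of 3.7 kcal/mol in the zero-point-corrected energy, the cyano member to one of 15.2 kcal/mol: the trifluoromethyl member has the lower barrier, by 11.5 kcal/mol.

The trifluoromethyl member's barrier moves by -3.6 kcal/mol from electronic energy to the zero-point-corrected energy, the cyano member's by -3.8 kcal/mol; the cyano member's barrier less the trifluoromethyl member's makes a gap of +11.7 kcal/mol before the change and of +11.5 kcal/mol after, a move of 0.2 kcal/mol.

For the 65 pairs counted in this class, which 82 reactions make up, by size, the median move is 4.3 kcal/mol for a barrier and 0.4 kcal/mol for a gap, and eight gaps of ten move by 0.7 kcal/mol or less; the order that is called in electronic energy, in 57 pairs, stands in the zero-point-corrected energy in 56, is turned round in none and is too close to call in 1; the class's count takes in this pair too.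

As for a further pair of this class, what the gap is in electronic energy serves as the estimate in the zero-point-corrected energy, and eight of ten stay within 0.7 kcal/mol of that; the barriers themselves move at least twice as far: 4.3 kcal/mol in the median against 0.4 kcal/mol; these numbers leave aside how near the harmonic treatment comes to the truth.

The gap of this pair moves by 0.2 kcal/mol, which lies within the 0.7 kcal/mol that covers eight cases of ten; and the order stands: the lower barrier is the trifluoromethyl member's in electronic energy and in the zero-point-corrected energy.

How often such an estimate holds was counted on some computed cases of the class; for further cases it may hold less often.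

Outside that comparison, on the same geometries, the more reliable ωB97M-V/def2-TZVP gives electronic barriers of 16.6 kcal/mol for the trifluoromethyl member and 27.7 kcal/mol for the cyano member.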